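Take a look at the drawing, class: `C[CH2:1][OH:9].Brc1ccc(C[CH:8]=[O:5])cc1>>C[CH:1]=[O:9].Brc1ccc(C[CH2:8][OH:5])cc1`. What sits on the reacting atoms? In the first molecule, C1 carries a methyl group, the oxygen O9 and the hydrogen H1, and O9 carries H9. In the second molecule, C8 is a carbonyl carbon, double-bonded to O5 and joined to a methylene group, and that methylene group stands on a benzene ring with a bromine at the para position.

As drawn, from left to right, this step is an uncatalysed transfer of two hydrogens from an alcohol to a carbonyl group.

And what must change? You can read that off the drawing as well. H1-C1 breaks and H1-C8 forms; O9-H9 breaks and H9-O5 forms. C1-O9 rises to a double bond and C8-O5 drops to a single bond.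

The saddle point and the minima on both sides of it were optimised at B3LYP-D3(BJ)/def2-SVP in gas phase, and every other level you meet in this case is a single point on those geometries. Two questions are open. How high is the barrier? And how far does the number differ from level to level?

Energies are given in electronic energy at B3LYP-D3(BJ)/def2-SVP in the gas phase and a barrier is counted from the separated molecules, unless something else is named. Start with the geometry's own level, where the calculation finds an 18.2 kcal/mol barrier at B3LYP-D3(BJ)/def2-SVP in the gas phase, in electronic energy, above the separated molecules. Leave the dispersion term out and you have a 23.3 kcal/mol barrier at B3LYP/def2-SVP//B3LYP-D3(BJ)/def2-SVP in the gas phase, in electronic energy, above the separated molecules. A second functional on that basis set yields a 15.7 kcal/mol barrier at PBE0-D3(BJ)/def2-SVP//B3LYP-D3(BJ)/def2-SVP in the gas phase, in electronic energy, above the separated molecules. Then comes a third functional, on two basis sets, with a 24.5 kcal/mol barrier at M06-2X/6-31G(d)//B3LYP-D3(BJ)/def2-SVP in the gas phase, in electronic energy, above the separated molecules on one. On the other you find a 25.5 kcal/mol barrier at M06-2X/def2-TZVP//B3LYP-D3(BJ)/def2-SVP in the gas phase, in electronic energy, above the separated molecules.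

What about the two sides of the step? The geometry's own level has a reaction energy of -3.0 kcal/mol at B3LYP-D3(BJ)/def2-SVP in the gas phase, in electronic energy, between the separate, relaxed molecules of the two sides. With the dispersion term left out you get a reaction energy of -2.3 kcal/mol at B3LYP/def2-SVP//B3LYP-D3(BJ)/def2-SVP in the gas phase, in electronic energy, between the separate, relaxed molecules of the two sides, and the second functional yields a reaction energy of -3.1 kcal/mol at PBE0-D3(BJ)/def2-SVP//B3LYP-D3(BJ)/def2-SVP in the gas phase, in electronic energy, between the separate, relaxed molecules of the two sides. The third functional gives a reaction energy of -3.1 kcal/mol at M06-2X/6-31G(d)//B3LYP-D3(BJ)/def2-SVP in the gas phase, in electronic energy, between the separate, relaxed molecules of the two sides on one basis set. On the other it gives a reaction energy of -2.7 kcal/mol at M06-2X/def2-TZVP//B3LYP-D3(BJ)/def2-SVP in the gas phase, in electronic energy, between the separate, relaxed molecules of the two sides.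

Now set each barrier beside the one at the geometry's own level. What does the dispersion term itself do? At B3LYP-D3(BJ)/def2-SVP, in electronic energy, the D3(BJ) dispersion term lowers the barrier, counted from the separated molecules, by 5.1 kcal/mol. For the second functional, set against B3LYP-D3(BJ)/def2-SVP, PBE0-D3(BJ)/def2-SVP//B3LYP-D3(BJ)/def2-SVP lowers the barrier, counted from the separated molecules, by 2.5 kcal/mol; both barriers are in electronic energy in the gas phase. For the third functional, on its one basis set, set against B3LYP-D3(BJ)/def2-SVP, M06-2X/6-31G(d)//B3LYP-D3(BJ)/def2-SVP raises the barrier, counted from the separated molecules, by 6.3 kcal/mol; both barriers are in electronic energy in the gas phase. And on its other basis set, set against B3LYP-D3(BJ)/def2-SVP, M06-2X/def2-TZVP//B3LYP-D3(BJ)/def2-SVP raises the barrier, counted from the separated molecules, by 7.3 kcal/mol; both barriers are in electronic energy in the gas phase.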